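The ring of atoms in which the bonds change can be traced through the labels of the reaction as drawn: `C[N-:4][N+:9]#[C:8]c1ccc([N+](=O)[O-])cc1.Br[C:6]#[CH:2]>>C[n:4]1[n:9][c:8](-c2ccc([N+](=O)[O-])cc2)[cH:2][c:6]1Br`. The step drawn here, read from left to right, is a 1,3-dipolar cycloaddition of a nitrile imine to an alkyne. The nitrile imine `C[N-:4][N+:9]#[C:8]c1ccc([N+](=O)[O-])cc1` reacts through the chain of C8, N9 and N4. N4 carries a methyl group and the formal negative charge. N9, between the other two atoms, carries the formal positive charge and is joined to C8 by a triple bond. C8 bears a benzene ring, and that ring carries a nitro group para to C8, drawn with its own pair of opposite formal charges. The partner `[CH:2]#[C:6]Br` is bromoacetylene, an alkyne of two carbons: C6 bears the bromine, C2 bears the hydrogen, and a triple bond joins them. At the saddle point the reacting atoms N4, N9, C8, C2 and C6 form a ring of five atoms. The pairing in the drawing is specific: C8, the carbon end of the chain, meets the hydrogen-bearing C2, and N4, the nitrogen end, meets the bromine-bearing C6. Two bonds form, C8-C2 and N4-C6. The C8-N9 bond drops to a double bond, and the C2-C6 bond drops to a double bond as well. N4 and N9 remain joined to each other, and no bond breaks in the drawing. The product `C[n:4]1[n:9][c:8](-c2ccc([N+](=O)[O-])cc2)[cH:2][c:6]1Br` has a new five-membered ring, and its N4 and N9 carry no formal charge. In this ring the bromine stands on the carbon bonded to the methylated nitrogen, and the nitrophenyl group stands on the carbon bonded to the other nitrogen. Counted from the separated molecules; in this class two molecules meet at the saddle point; all at B3LYP-D3(BJ)/def2-SVP in the gas phase, the geometries and harmonic frequencies too. Zero-point energy is what a molecule's vibrations keep at absolute zero; a barrier takes in its change from starting point to saddle point. A correction of +0.5 kcal/mol leads from 3.9 kcal/mol in electronic energy to 4.4 kcal/mol with zero-point energy. In the 108 reactions counted for this class the median correction is +0.8 kcal/mol, four in five from +0.5 kcal/mol to +1.1 kcal/mol. Among these reactions a correction of +0.8 kcal/mol brought the electronic barrier to the one with zero-point energy, within a margin of 0.3 kcal/mol, in at least four cases in five. 3.9 kcal/mol plus 0.8 kcal/mol makes 4.7 kcal/mol; computed: 4.4 kcal/mol; the gap, 0.3 kcal/mol, lies inside the margin.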